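In `C[C:3](C#N)=[N+:8]=[N-:4].CC/[CH:2]=[N:6]/C>>CC[C@H:2]1[C@:3](C)(C#N)[N:8]=[N:4][N:6]1C`, two bonds have to form: C3-C2 joins the diazo carbon to the imine carbon, and N4-N6 joins the terminal diazo nitrogen to the imine nitrogen. C3-N8 and C2-N6 each drop to a single bond. The formal charges on N8 and N4 are gone from the drawn product, a neutral ring of five atoms, C2, C3, N8, N4 and N6, with a methyl and a cyano group on C3, an ethyl group on C2 and a methyl group on N6. As drawn, from left to right, this step is a 1,3-dipolar cycloaddition of a diazo compound to an imine. At the transition state the reacting atoms form a ring of five atoms. How high does that saddle point lie? From which starting point is its height counted, and how far does the number move when the level or the medium changes?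

Energies are given in electronic energy at ωB97M-V/def2-TZVP//B3LYP-D3(BJ)/def2-SVP in the gas phase and a barrier is counted from the separated molecules, unless something else is named. The climb to the saddle point amounts to a barrier of 21.8 kcal/mol at ωB97M-V/def2-TZVP//B3LYP-D3(BJ)/def2-SVP in the gas phase, in electronic energy, above the separated molecules. The two molecules also meet in a complex on the way to the saddle point. That complex is the minimum at the reactant end of the path, and it offers a second starting point. Seen from this minimum, the same climb comes to a barrier of 26.4 kcal/mol at ωB97M-V/def2-TZVP//B3LYP-D3(BJ)/def2-SVP in the gas phase, in electronic energy, above the complex of the two partners. How far apart do the two zeros lie on the level of the geometries? Counted from the complex of the two partners the barrier in electronic energy at B3LYP-D3(BJ)/def2-SVP in the gas phase is 6.2 kcal/mol higher than counted from the separated molecules. One caution: in a basis of this size each partner borrows the other's basis functions once the two are close, which lowers the complex and the transition state by a few kcal/mol against the separated molecules (basis-set superposition).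

The level of theory is the next thing to vary. Level after level on the same structures (the saddle point and the minima on both sides, from B3LYP-D3(BJ)/def2-SVP), the barrier in electronic energy above the separated molecules in the gas phase reads 19.6 kcal/mol at B3LYP-D3(BJ)/def2-SVP, 26.2 kcal/mol at B3LYP/6-31G(d), 21.5 kcal/mol at B3LYP-D3(BJ)/def2-TZVP, 21.2 kcal/mol at M06-2X/6-311+G(d,p) and 21.8 kcal/mol at ωB97M-V/def2-TZVP. Each of these values can be read against the level that produced the geometries. In electronic energy in the gas phase, the change from B3LYP-D3(BJ)/def2-SVP to B3LYP/6-31G(d)//B3LYP-D3(BJ)/def2-SVP raises the barrier, counted from the separated molecules, by 6.6 kcal/mol. In electronic energy in the gas phase, the change from B3LYP-D3(BJ)/def2-SVP to B3LYP-D3(BJ)/def2-TZVP//B3LYP-D3(BJ)/def2-SVP raises the barrier, counted from the separated molecules, by 1.9 kcal/mol. Next, in electronic energy in the gas phase, the change from B3LYP-D3(BJ)/def2-SVP to M06-2X/6-311+G(d,p)//B3LYP-D3(BJ)/def2-SVP raises the barrier, counted from the separated molecules, by 1.6 kcal/mol.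

The medium comes last. Going from the gas phase to a conductor-like polarizable continuum model of acetonitrile at B3LYP-D3(BJ)/def2-SVP, in electronic energy, raises the barrier, counted from the separated molecules, by 1.5 kcal/mol. Next, going from the gas phase to the SMD (solvation model based on density) continuum model of acetonitrile at B3LYP-D3(BJ)/def2-SVP, in electronic energy, moves the barrier, counted from the separated molecules, by 0.9 kcal/mol: the two values count as about the same. Then, going from the gas phase to a conductor-like polarizable continuum model of toluene at B3LYP-D3(BJ)/def2-SVP, in electronic energy, moves the barrier, counted from the separated molecules, by 0.8 kcal/mol: the two values count as about the same.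

Where does the step lead? The step has a reaction energy of -21.3 kcal/mol at ωB97M-V/def2-TZVP//B3LYP-D3(BJ)/def2-SVP in the gas phase, in electronic energy, between the minima at the two ends of the path. It also has a reaction energy of -14.7 kcal/mol at B3LYP-D3(BJ)/def2-SVP in the gas phase, in electronic energy, between the minima at the two ends of the path.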